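`CC(=O)N(C)[CH2:4][CH2:7][S@:1](C)=[O:2]>>CC(=O)N(C)[CH:4]=[CH2:7].C[S:1][OH:2]`

`COc1ccccc1[CH2:4][CH2:7][S@@:1](C)=[O:2]>>COc1ccccc1[CH:4]=[CH2:7].C[S:1][OH:2]`

Read from left to right, both reactions drawn here are of one class: each is a sulfoxide syn elimination.

The single change between the two structures is the group on C4: an acetyl(methyl)amino group in the acetyl(methyl)amino member, a 2-methoxyphenyl group in the 2-methoxyphenyl member. In the acetyl(methyl)amino member, C4 is bonded to a nitrogen that also carries a methyl group and an acetyl group. In the 2-methoxyphenyl member, C4 is bonded to a carbon of a benzene ring, and the methoxy group sits on the neighbouring ring carbon. Each molecule is a methyl sulfoxide: S1 carries a methyl group, O2 and C7, and the chain runs on from C7 to C4. C4 is a methylene carbon holding H4 and the changed group, so the changed group stands directly on a reacting atom, one bond from C7. For both reactions: the H4-O2 bond forms, and the H4-C4 and C7-S1 bonds break. C4-C7 rises to a double bond, and S1-O2 drops to a single bond. Each reaction gives two products: an alkene with C7 as its methylene end and the changed group on C4, and methanesulfenic acid, where S1 keeps its methyl group and is bonded to O2, which carries the former H4.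

The geometries come from the gas phase for both media; a gap is called only where it is larger than 1.0 kcal/mol; the kind of energy and the level stay the same throughout: electronic energy, at B3LYP-D3(BJ)/def2-SVP; for either member a barrier is the height above the reactant at its lowest located minimum.

In the gas phase the calculation gives 29.3 kcal/mol for the acetyl(methyl)amino member and 25.2 kcal/mol for the 2-methoxyphenyl member, a gap of 4.1 kcal/mol with the 2-methoxyphenyl member as the lower.

The barriers in a conductor-like polarizable continuum model of acetonitrile are 30.1 kcal/mol for the acetyl(methyl)amino member and 26.9 kcal/mol for the 2-methoxyphenyl member; the gap is 3.2 kcal/mol, and the lower barrier is the 2-methoxyphenyl member's.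

Going from the gas phase to the conductor-like model of acetonitrile, the barrier of the acetyl(methyl)amino member moves by +0.8 kcal/mol, that of the 2-methoxyphenyl member by +1.7 kcal/mol; with its sign, as the 2-methoxyphenyl member's barrier less the acetyl(methyl)amino member's, the gap reads -4.1 kcal/mol and then -3.2 kcal/mol: a move of 0.9 kcal/mol.

Taking the counted pairs of the class together, 74 pairs of 69 reactions, a gap moves by 0.5 kcal/mol in the median where a barrier moves by 1.8 kcal/mol (sizes alone), and by 1.5 kcal/mol or less in eight pairs of ten; the order that is called in the gas phase, in 59 pairs, stands in the conductor-like model of acetonitrile in 53, is turned round in 2 and is too close to call in 4; this pair is among those counted.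

Should a further pair of this class come up, the gap in the conductor-like model of acetonitrile is usually found within 1.5 kcal/mol of the gap in the gas phase; a barrier by itself moves by 1.8 kcal/mol in the median, at least twice as far as a gap (0.5 kcal/mol); these numbers are on the change of medium alone, not on how true the continuum model is.

With 0.9 kcal/mol, the move of this pair's gap lies within the 1.5 kcal/mol that eight of ten keep; and the order stands: the lower barrier is the 2-methoxyphenyl member's in the gas phase and in the conductor-like model of acetonitrile.

How often such an estimate holds was counted on some computed cases of the class; for further cases it may hold less often.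

Outside that comparison, on the same geometries, the more reliable ωB97M-V/def2-TZVP gives gas-phase barriers of 42.4 kcal/mol for the acetyl(methyl)amino member and 36.6 kcal/mol for the 2-methoxyphenyl member.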